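A: Take the left side of `CC(=O)OC[S@:6](=O)[O:8][CH2:5][C:4](C)=[CH2:3]>>CC(=O)OC[S:6](=O)([CH2:3][C:4](C)=[CH2:5])=[O:8]`. S6 carries a doubly bonded oxygen, O8, and a methylene that leads on to the oxygen of an acetate ester. O8 links S6 to C5, a methylene. C5 is bonded to C4, which bears a methyl group and a double bond to the terminal methylene C3.

B: And the right side?

A: S6 is bonded to C3, O8 is doubly bonded to S6, and C5 is now the terminal methylene. So C3-S6 forms and C5-O8 breaks. C3-C4 drops to a single bond, C4-C5 rises to a double bond, and O8-S6 rises to a double bond.

B: Does the other oxygen on S6 take part, or the ester?

A: As drawn, that oxygen stays doubly bonded to S6 on both sides, and the ester and the methyl group are drawn alike on both sides.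

As drawn, from left to right, this step is a [2,3] rearrangement of an allyl sulfinate to an allyl sulfone.

B: Where do the structures come from?

A: The saddle point and the minima on both sides were optimised at B3LYP-D3(BJ)/def2-SVP. At the saddle point the reacting atoms form a ring of five atoms: S6, O8, C5, C4 and C3. Every other level here is a single point on those geometries.

B: Two questions, then. How high is the barrier, and what becomes of that number at another level?

A: The setting, unless another is named: electronic energy, B3LYP-D3(BJ)/def2-SVP, the gas phase, with a barrier measured from the reactant at its lowest located minimum. There the calculation gives a barrier of 33.2 kcal/mol at B3LYP-D3(BJ)/def2-SVP in the gas phase, in electronic energy, above the reactant at its lowest located minimum. The step as a whole comes with a 0.2 kcal/mol reaction energy at B3LYP-D3(BJ)/def2-SVP in the gas phase, in electronic energy, between the reactant and the product, each at its lowest located minimum.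

B: Keep the geometries. What does B3LYP/6-31G(d) give?

A: That single point yields a barrier of 33.8 kcal/mol at B3LYP/6-31G(d)//B3LYP-D3(BJ)/def2-SVP in the gas phase, in electronic energy, above the reactant at its lowest located minimum. For the step as a whole there is a -1.2 kcal/mol reaction energy at B3LYP/6-31G(d)//B3LYP-D3(BJ)/def2-SVP in the gas phase, in electronic energy, between the reactant and the product, each at its lowest located minimum. Going from B3LYP-D3(BJ)/def2-SVP to B3LYP/6-31G(d)//B3LYP-D3(BJ)/def2-SVP, in electronic energy in the gas phase, moves the barrier, counted from the reactant at its lowest located minimum, by 0.6 kcal/mol: the two values count as about the same.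

B: And M06-2X/6-31G(d), with the same basis set and another functional?

A: On these geometries the step has a barrier of 40.1 kcal/mol at M06-2X/6-31G(d)//B3LYP-D3(BJ)/def2-SVP in the gas phase, in electronic energy, above the reactant at its lowest located minimum. Its two ends are separated by a -2.5 kcal/mol reaction energy at M06-2X/6-31G(d)//B3LYP-D3(BJ)/def2-SVP in the gas phase, in electronic energy, between the reactant and the product, each at its lowest located minimum. Going from B3LYP-D3(BJ)/def2-SVP to M06-2X/6-31G(d)//B3LYP-D3(BJ)/def2-SVP, in electronic energy in the gas phase, raises the barrier, counted from the reactant at its lowest located minimum, by 6.9 kcal/mol.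

B: What remains is ωB97X-D/def2-TZVP, with its own functional and basis set. What are its two numbers?

A: This single point comes to a barrier of 33.5 kcal/mol at ωB97X-D/def2-TZVP//B3LYP-D3(BJ)/def2-SVP in the gas phase, in electronic energy, above the reactant at its lowest located minimum. For the two ends it has a -15.5 kcal/mol reaction energy at ωB97X-D/def2-TZVP//B3LYP-D3(BJ)/def2-SVP in the gas phase, in electronic energy, between the reactant and the product, each at its lowest located minimum. Going from B3LYP-D3(BJ)/def2-SVP to ωB97X-D/def2-TZVP//B3LYP-D3(BJ)/def2-SVP, in electronic energy in the gas phase, moves the barrier, counted from the reactant at its lowest located minimum, by 0.3 kcal/mol: the two values count as about the same.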